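`COc1ccc([C:4]([S:7][CH2:6][CH:5]=[CH2:9])=[CH2:3])cc1`

Notes to self on this step. C4 carries the aryl ring with its para methoxy group, and it also holds S7 and the methylene end C3. S7 is joined to C6, a methylene carbon, and C6 is joined to C5, which bears the terminal methylene C9.

As drawn: `COc1ccc([C:4]([S:7][CH2:6][CH:5]=[CH2:9])=[CH2:3])cc1>>COc1ccc([C:4](=[S:7])[CH2:3][CH2:9][CH:5]=[CH2:6])cc1`.

As drawn, from left to right, this step is a Claisen-type [3,3]-sigmatropic rearrangement of an allyl vinyl or allyl aryl ether, sulfide or amine.

C3-C9 forms and S7-C6 breaks. C4-S7 rises to a double bond and C6-C5 rises to a double bond, while C3-C4 and C5-C9 each drop to a single bond. The reacting atoms form a ring of six atoms at the transition state, in the chair form.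

From the structures alone, what should happen? The forecaster reasoned that the methoxy-bearing ring would stabilise partial positive character at C4 as S7-C6 stretches, and that this should lower the barrier. The forecaster thought the bond from sulfur to C6 weak and cheap to cleave, so it expected S7-C6 to run ahead of C3-C9. The forecaster reasoned that the new carbon-sulfur double bond would give only a small pull toward the product, and that the transition state should sit midway between the two ends of the path. The forecaster pictured a concerted pericyclic shift with a single saddle point and no intermediate, so it expected one stage. The forecaster reasoned that easy cleavage and aryl stabilisation would together fix the height of the barrier.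

Now the calculation. For the numbers, energies are given in electronic energy at B3LYP-D3(BJ)/def2-SVP in the gas phase and a barrier is counted from the minimum at the reactant end of the path, unless something else is named. Bond orders are Wiberg bond orders in the IAO basis.

The pair to watch is C3-C9 and S7-C6. 27% into the stretch of the path in which the bonds change, the electronic energy at B3LYP-D3(BJ)/def2-SVP in the gas phase stands at 14.1 kcal/mol above the minimum at the reactant end of the path; C3-C9 is 2.39 Å long (bond order 0.17), S7-C6 is 2.07 Å long (0.77).

Where does the transition state lie? 47% of the stretch of the path in which the bonds change lies before the transition state. The blind forecast that the transition state would be central holds: at the transition state the two forming and breaking bonds stand, on average, at 46% of their change in bond order; under 40% counts as early and over 60% as late, so it is central; the per cent of the stretch measures something else, the place on the way.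

How high is the barrier? Computed, it comes to a 25.8 kcal/mol barrier above the minimum at the reactant end of the path, in electronic energy at ωB97M-V/def2-TZVP//B3LYP-D3(BJ)/def2-SVP in the gas phase. The path itself carries an 18.9 kcal/mol barrier above the minimum at the reactant end of the path, in electronic energy at B3LYP-D3(BJ)/def2-SVP in the gas phase. The blind forecast of 22.0 kcal/mol for the barrier in electronic energy above the minimum at the reactant end of the path at B3LYP-D3(BJ)/def2-SVP in the gas phase came out 3.1 kcal/mol too high.

Do S7-C6 and C3-C9 change together or one after the other? S7-C6 reaches half of its change at 48% of the stretch of the path in which the bonds change, and C3-C9 reaches half of its change at 49% of that stretch. S7-C6 and C3-C9 are about equally far along at the transition state. The blind forecast that S7-C6 would change before C3-C9 along the path stays open: the calculation does not settle it.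

The forecast that the path would run in one stage holds: the path has a single stage.

Next stop on the path: C3-C9 and S7-C6 once more. 75% into the stretch of the path in which the bonds change, the electronic energy at B3LYP-D3(BJ)/def2-SVP in the gas phase stands at 7.0 kcal/mol above the minimum at the reactant end of the path; C3-C9 is 1.67 Å long (bond order 0.87), S7-C6 is 2.52 Å long (0.17).

The path goes on beyond the point at 75% of that stretch: the energy there is still 13.6 kcal/mol above the minimum at the product end of the path. The calculation gives a -6.6 kcal/mol reaction energy between the minima at the two ends of the path, in electronic energy at B3LYP-D3(BJ)/def2-SVP in the gas phase.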